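Look at what is drawn on the board. The ketene is `[O:5]=[C:7]=[CH:3][C:4](=[O:8])C(F)(F)F`: a trifluoromethyl group sits on C4, and C4 carries O8, one of the atoms that reacts. The aldehydes are `COCC[CH:1]=[O:9]` and `[O:9]=[CH:1]CC(F)F`. In each, C1 holds a hydrogen and a methylene group, and that methylene carries the group we change: methoxymethyl in one member, difluoromethyl in the other. The change stands one carbon away from C1, with nothing altered on a reacting atom or next to one.

What has to happen? Here is the methoxymethyl member: `FC(F)(F)[C:4]([CH:3]=[C:7]=[O:5])=[O:8].COCC[CH:1]=[O:9]>>COCC[C@@H:1]1[O:8][C:4](C(F)(F)F)=[CH:3][C:7](=[O:5])[O:9]1`. The difluoromethyl member runs the same way with its own chain. The new bonds are O8-C1 and C7-O9, and both aldehyde atoms, C1 and O9, end up in the ring.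

Before any number, what would you guess from the structures alone? The forecaster reasoned that C7 was strongly electrophilic. The forecaster argued that O9 would be the atom to watch, and that what mattered was how much electron density O9 could offer. The forecaster expected the two fluorines to reach the carbonyl oxygen by induction and to make O9 a weaker donor. The forecaster judged that an ether oxygen would withdraw much less strongly than two fluorines on one carbon. The forecaster expected the methoxymethyl member to have the lower barrier and estimated the gap between the two.

Barriers are counted from the separated molecules; unless something else is named they are given in electronic energy, in the gas phase, at ωB97M-V/def2-TZVP//B3LYP-D3(BJ)/def2-SVP. On the ordering of the two members, the blind forecast that the methoxymethyl member would have the lower barrier does not hold: the barrier in electronic energy above the separated molecules at ωB97M-V/def2-TZVP//B3LYP-D3(BJ)/def2-SVP in the gas phase for the methoxymethyl member, 1.6 kcal/mol, is higher than that for the difluoromethyl member, 0.3 kcal/mol. For the size of the separation, the blind forecast of 1.2 kcal/mol for the gap by which the methoxymethyl member would lie below the other, both barriers taken in electronic energy above the separated molecules at ωB97M-V/def2-TZVP//B3LYP-D3(BJ)/def2-SVP in the gas phase, came out 2.5 kcal/mol too large.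

What does the change do to the barrier, then? The barrier in electronic energy above the separated molecules at ωB97M-V/def2-TZVP//B3LYP-D3(BJ)/def2-SVP in the gas phase of the methoxymethyl member lies 1.3 kcal/mol above that of the difluoromethyl member.

Now you look at each transition state. Bond orders are Wiberg bond orders in the IAO basis and charges are IAO charges, at B3LYP-D3(BJ)/def2-SVP. Begin with C1, the aldehyde carbon whose chain we changed. How long is its new bond, O8-C1? In the optimised structures, O8-C1 at the transition state of the methoxymethyl member, 2.44 Å, is longer than that bond at the transition state of the difluoromethyl member, 2.31 Å. And the bond from the aldehyde oxygen? C7-O9 at the transition state of the difluoromethyl member, 2.09 Å, is shorter than that bond at the transition state of the methoxymethyl member, 2.13 Å. Within each member you can compare the pair: O8-C1 at the transition state of the difluoromethyl member, 2.31 Å, is longer than C7-O9, 2.09 Å, and C7-O9 at the transition state of the methoxymethyl member, 2.13 Å, is shorter than O8-C1, 2.44 Å.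

Where along the path do these structures stand? The transition state is early in both members. What charge sits on the reacting atoms? The two members are about the same in the charge on O8, the charge on C7, the charge on C1 and the charge on O9, all at the transition state. And where does the step end? The reaction energy in electronic energy between the separate, relaxed molecules of the two sides at ωB97M-V/def2-TZVP//B3LYP-D3(BJ)/def2-SVP in the gas phase for the difluoromethyl member, -32.3 kcal/mol, and that for the methoxymethyl member, -31.7 kcal/mol, are about the same.

Does the barrier go along with the O8-C1 distance at the transition state?

In this pair the lower barrier in electronic energy above the separated molecules at ωB97M-V/def2-TZVP//B3LYP-D3(BJ)/def2-SVP in the gas phase goes with the shorter O8-C1 distance at the transition state.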